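Can you walk me through this step, bond by bond, from the bicycle to the two products?

Gladly, and we will take it slowly, starting from the drawing: `C[C@@]1(Cl)C[C@H:9]2[CH:5]=[CH:2][C@@H:7]1[C:6](=O)[O:1]2>>O=[C:6]=[O:1].C[C@@]1(Cl)C[CH:9]=[CH:5][CH:2]=[CH:7]1`. Look at the two bridgehead atoms, C7 and C9. C7 carries the carbonyl carbon C6 and stands next to the ring carbon that bears the chlorine and the methyl group. C9 carries the ring oxygen O1 and stands next to the methylene group. C6 and O1 are bonded to each other, so C7 and C9 are linked through an ester group. A second link runs through C2 and C5, which share the double bond: C2 sits on C7, and C5 sits on C9. The third link is the short chain of the chlorinated carbon and the methylene group.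

The step drawn here, read from left to right, is a retro-Diels-Alder loss of carbon dioxide from the bicyclic adduct of a 2-pyrone and an alkene.

Two bonds break as drawn, C7-C6 and C9-O1. The atoms C6 and O1 leave with their carbonyl oxygen as `O=[C:6]=[O:1]`, and O1-C6 rises to a double bond. The ring that stays is `C[C@]1(Cl)[CH:7]=[CH:2][CH:5]=[CH:9]C1`. In that ring, C7-C2 rises to a double bond, C5-C9 rises to a double bond, and C2-C5 drops to a single bond. The carbon with the chlorine and the methyl group is drawn alike on both sides.

Two conventions are needed from here on. The level is B3LYP-D3(BJ)/def2-SVP in the gas phase, the energies are given in electronic energy and a barrier is counted from the minimum at the reactant end of the path, unless something else is named. Also, charges are IAO charges and bond orders are Wiberg bond orders in the IAO basis.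

Now we can follow the atoms along the path. Where does the transition state lie? 51% of the stretch of the path in which the bonds change lies before the transition state.

Turn to C7-C6 and C9-O1. 49% of the way along the stretch of the path in which the bonds change, the electronic energy at B3LYP-D3(BJ)/def2-SVP in the gas phase lies 31.9 kcal/mol above the minimum at the reactant end of the path; C7-C6 measures 1.78 Å (bond order 0.61), C9-O1 measures 2.16 Å (0.30).

The climb comes out as a barrier that comes to 32.0 kcal/mol above the minimum at the reactant end of the path, in electronic energy at B3LYP-D3(BJ)/def2-SVP in the gas phase. Beside it, the calculation has a barrier that comes to 38.7 kcal/mol above the minimum at the reactant end of the path, in electronic energy at ωB97M-V/def2-TZVP//B3LYP-D3(BJ)/def2-SVP in the gas phase.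

And how far have the two breaking bonds come at the transition state? Early or late is judged here by the bond orders: on average the two breaking bonds have come 53% of their way at the transition state (early under 40%, late over 60%), which makes it central; the place on the way, in per cent of the stretch, is a second measure.

Do C7-C6 and C9-O1 change together, or one after the other? Along the path C9-O1 changes before C7-C6. Taken bond by bond, C9-O1 has made half of its change by 39% of the stretch of the path in which the bonds change, and C7-C6 has made half of its change by 59% of that stretch. At the saddle point itself, C9-O1 is further along than C7-C6 at the transition state. In the calculation, along the path the bonds change in one stage.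

Now return to C7-C6 and C9-O1. 96% of the way along the stretch of the path in which the bonds change, the electronic energy at B3LYP-D3(BJ)/def2-SVP in the gas phase lies 11.3 kcal/mol above the minimum at the reactant end of the path; C7-C6 measures 2.33 Å (bond order 0.10), C9-O1 measures 2.47 Å (0.02).

The path goes on beyond the point at 96% of that stretch: the energy there is still 21.8 kcal/mol above the minimum at the product end of the path. The calculation gives a reaction energy of -10.5 kcal/mol between the minima at the two ends of the path, in electronic energy at B3LYP-D3(BJ)/def2-SVP in the gas phase.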